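The forecaster reasoned from the drawn structures, the bonds that change, the level and the medium, with no number of the calculation in view. The step as drawn is `C[c:2]1[cH:1][cH:6]c(=O)o[cH:3]1.C1CC1[C:8]#[CH:5]>>C[C:2]1=[CH:1][C@@H:6]2C(=O)O[C@H:3]1[CH:5]=[C:8]2C1CC1`. As drawn, from left to right, this step is a Diels-Alder reaction of a 2-pyrone with an alkyne. Partner A is `C[c:2]1[cH:1][cH:6]c(=O)o[cH:3]1`, which bears C1, C2, C3 and C6, and partner B is `[CH:5]#[C:8]C1CC1`, which bears C5 and C8.

Partner A is a six-membered ring with one ring oxygen. The carbonyl carbon stands between that oxygen and C6. C3 is the ring carbon on the oxygen, C2 beside it carries the methyl group, and C1 joins C2 to C6. In partner B, C5 is the terminal alkyne carbon with its hydrogen, and C8 carries the cyclopropyl group. C6-C8 and C3-C5 are the two bonds that form. The product is a bridged bicyclic lactone, with C1-C2 and C8-C5 drawn as double bonds.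

The forecaster reasoned that partner A should be electron-poor and that partner B should be mildly electron-rich through its cyclopropyl group. It reasoned that C5 should then be the nucleophilic end of the alkyne and that C3 should be the electrophilic end of the ring. The cyclopropyl group was thought to hold C8 away from C6. The forecaster expected an asynchronous transition state with C3-C5 the shorter of the two distances. Both distances should still be long enough to leave the triple bond and the ring only partly disrupted, and the forecaster concluded that the transition state should be central. For the energy, partner A would have to give up the stabilisation of its ring, and partner B would be a sluggish alkyne with only weak donation from the cyclopropyl group. The forecaster reasoned that the match of polarity should lower that cost somewhat. The forecaster inferred from these costs one figure for the barrier above the complex of the two partners.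

The optimised saddle point has a C6-C8 distance of 2.48 Å at the transition state. The forecast of 2.45 Å for C6-C8 was 0.03 Å too short, which counts as a hit. The other new bond appears in the same structure with a C3-C5 distance of 2.05 Å. The forecast of 2.20 Å for C3-C5 was 0.15 Å too long, which counts as a hit. For comparison, the finished bonds stand at a C6-C8 distance of 1.54 Å at the product end of the path and a C3-C5 distance of 1.52 Å.

Distances alone leave open how far the electrons have moved. The bond orders are of Wiberg's kind, in the IAO basis and the charges are IAO charges, at B3LYP-D3(BJ)/def2-SVP. The new bonds carry a bond order of 0.23 for C6-C8 at the transition state and a bond order of 0.43 for C3-C5. Among the bonds already present, the saddle point carries a bond order of 2.41 for C8-C5, a bond order of 1.42 for C1-C2 and a bond order of 1.44 for C6-C1. C6-C8 has covered 24% of the way to its product bond order, and C3-C5 has covered 43% of the way to its product bond order. On average the two forming bonds stand at 33% of their change in bond order. The structure also has a synchronicity of 0.72 at the transition state. The path has a single stage. As for the place of the saddle point along that path, the blind forecast that the transition state would be central does not hold: the transition state is early.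

The question of energy comes last. Energies are given in electronic energy at ωB97M-V/def2-TZVP//B3LYP-D3(BJ)/def2-SVP in the gas phase, unless something else is named, and a barrier is counted from the complex of the two partners. The step as a whole comes to a -35.4 kcal/mol reaction energy in electronic energy between the minima at the two ends of the path at ωB97M-V/def2-TZVP//B3LYP-D3(BJ)/def2-SVP in the gas phase. The cost of reaching the saddle point can also be split by partner. The 21.0 kcal/mol of electronic energy to distort partner A, the 12.7 kcal/mol of electronic energy to distort partner B and the electronic interaction energy of -15.9 kcal/mol between them add up to the barrier of 17.8 kcal/mol in electronic energy above the separated molecules at B3LYP-D3(BJ)/def2-SVP in the gas phase. The electronic distortion energy of partner A at B3LYP-D3(BJ)/def2-SVP in the gas phase, 21.0 kcal/mol, is larger than that of partner B, 12.7 kcal/mol. The climb itself comes out as a 28.1 kcal/mol barrier in electronic energy above the complex of the two partners at ωB97M-V/def2-TZVP//B3LYP-D3(BJ)/def2-SVP in the gas phase. The blind forecast of 27.0 kcal/mol for the barrier in electronic energy above the complex of the two partners at ωB97M-V/def2-TZVP//B3LYP-D3(BJ)/def2-SVP in the gas phase was 1.1 kcal/mol too low, which counts as a hit.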